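`C[N+:1]([B-:6](F)(F)[CH2:8][C:2](c1ccc(Cl)cc1)=[CH2:3])=[CH2:5]>>C[N:1]([B:6](F)F)[CH2:5][CH2:3][C:2](c1ccc(Cl)cc1)=[CH2:8]`

`C[N+:1]([B-:6](F)(F)[CH2:8][C:2](c1cccc(C#N)c1)=[CH2:3])=[CH2:5]>>C[N:1]([B:6](F)F)[CH2:5][CH2:3][C:2](c1cccc(C#N)c1)=[CH2:8]`

Read from left to right, both reactions drawn here are of one class: each is a transfer of the allyl group from boron to the imine carbon within the adduct of an allylborane with an imine, over a ring of six, giving an aminoborane.

The single change between the two structures lies in the aryl group on C2. In the 4-chlorophenyl member a chlorine atom stands para to the ring carbon bonded to C2; in the 3-cyanophenyl member a cyano group stands meta to that carbon. Everything else in the two drawings is identical. Each reactant has a positively charged nitrogen, N1, that carries a methyl group, a double bond to the methylene carbon C5, and a bond to B6. B6 bears the formal negative charge, two fluorine atoms and the methylene carbon C8. C8 is bonded to C2, and C2 has a double bond to the terminal methylene carbon C3. The atoms N1, B6, C8, C2, C3 and C5 make up the ring of six. In each reaction the C3-C5 bond forms and the C8-B6 bond breaks. As drawn, C3-C2 drops to a single bond, C2-C8 rises to a double bond, and N1-C5 drops to a single bond. The aryl group thus sits on an atom of the ring that neither gains nor loses a neighbour, and C2 lies next to both C3 and C8. The chlorine atom and the cyano group lie further off, on the aryl ring. Each product is a neutral aminoborane: N1 carries the methyl group, a difluoroboryl group and a chain running through C5 and C3 to C2, which ends in the terminal methylene C8.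

The two barriers have the same kind of zero: the reactant at its lowest located minimum; every barrier below is computed at B3LYP-D3(BJ)/def2-SVP in the gas phase; gaps of 1.0 kcal/mol or less are left uncalled; both kinds of energy rest on the geometries computed at B3LYP-D3(BJ)/def2-SVP, and the harmonic frequencies are computed there too; zero-point-corrected means that the zero-point energy of the harmonic vibrations is added to the electronic energy.

In electronic energy, the 4-chlorophenyl member has a barrier of 11.6 kcal/mol and the 3-cyanophenyl member one of 13.6 kcal/mol; the 4-chlorophenyl member's is the lower by 2.0 kcal/mol.

In the zero-point-corrected energy the barrier is 11.8 kcal/mol for the 4-chlorophenyl member and 13.6 kcal/mol for the 3-cyanophenyl member; the 4-chlorophenyl member's is the lower by 1.8 kcal/mol.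

With the change of the kind of energy the 4-chlorophenyl member's barrier moves by +0.2 kcal/mol and the 3-cyanophenyl member's by 0.0 kcal/mol; the gap, the 3-cyanophenyl member's barrier less the 4-chlorophenyl member's, goes from +2.0 kcal/mol to +1.8 kcal/mol: a move of 0.2 kcal/mol.

Across 101 counted pairs of 97 reactions in this class, the same change of the kind of energy moves a barrier by 0.3 kcal/mol in the median and a pair's gap by 0.1 kcal/mol, sizes without sign; eight of ten gaps move by 0.2 kcal/mol or less; where the gap is called in electronic energy, in 71 pairs, the order holds in the zero-point-corrected energy in 69, turns in none and is too close to call in 2; this pair is among those counted.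

When a further pair of the class is taken up, the gap in the zero-point-corrected energy is estimated as the gap in electronic energy, plus or minus 0.2 kcal/mol in eight cases of ten; the barriers themselves move at least twice as far: 0.3 kcal/mol in the median against 0.1 kcal/mol; how true the harmonic treatment is lies outside these numbers.

For this pair the gap's move is 0.2 kcal/mol: within the 0.2 kcal/mol that covers eight cases of ten; the order of the two holds, with the 4-chlorophenyl member the lower in electronic energy as in the zero-point-corrected energy.

How often such an estimate holds was counted on some computed cases of the class; for further cases it may hold less often.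

The members are compared by their boat transition states, and the chair ones are left out.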